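`COC(=O)Cc1ccc[n:9]c1.C[C:4](=[O:5])[O:8][OH:1]`

N9 is the ring nitrogen of a pyridine and bears no group of its own. One of the two ring carbons next to N9 is bonded to the ring carbon that carries the side chain, a methylene group joined to a methyl ester. In the peracid, O1 bears H1 and is bonded to O8, O8 is bonded to C4, and C4 is double-bonded to O5 and carries a methyl group. The step as drawn is `COC(=O)Cc1ccc[n:9]c1.C[C:4](=[O:5])[O:8][OH:1]>>COC(=O)Cc1ccc[n+:9]([O-:1])c1.C[C:4]([OH:5])=[O:8]`. As drawn, from left to right, this step is an oxidation of a pyridine at nitrogen to its N-oxide by a peracid. N9-O1 and H1-O5 form, while O1-H1 and O1-O8 break; O8-C4 rises to a double bond and C4-O5 drops to a single bond.

From these structures the forecaster reasoned that the side chain should weaken N9 as a nucleophile only modestly, since the methylene group would insulate the ester. The barrier was expected to come from the stretching of O1-O8 and the close approach of N9 to O1. The forecaster expected O1-O8 to change before H1-O5, with H1 still on O1 at the transition state. The transition state should be central, with O1-O8 stretched and N9-O1 partly formed. The forecaster reasoned that the proton transfer would finish beyond the barrier, and that this would give a path in two stages.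

Now to the calculation. Unless the sentence names something else, read every energy as electronic energy at B3LYP-D3(BJ)/def2-SVP in the gas phase and every barrier as measured from the complex of the two partners. By bond order is meant the Wiberg bond order in the IAO basis.

Where does the transition state lie? The transition state lies at 37% of the stretch of the path in which the bonds change. The bonds to watch there are N9-O1 and O1-O8: once 37% of the stretch of the path in which the bonds change lies behind, the electronic energy at B3LYP-D3(BJ)/def2-SVP in the gas phase has come to 25.8 kcal/mol above the complex of the two partners; N9-O1 measures 1.85 Å (bond order 0.47), H1-O5 measures 1.62 Å (0.16), O1-H1 measures 1.01 Å (0.70), O1-O8 measures 1.88 Å (0.46). O1-O8 is further along than N9-O1 at the transition state, and N9-O1 is further along than O1-H1 at the transition state. For the balance of the bonds at that point, the blind forecast that the transition state would be central does not hold: early or late is judged here by the bond orders: on average the four forming and breaking bonds have come 27% of their way at the transition state (early under 40%, late over 60%), which makes it early; the place on the way, in per cent of the stretch, is a second measure.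

How high is this climb? The calculation gives a barrier that comes to 32.5 kcal/mol in electronic energy above the complex of the two partners at ωB97M-V/def2-TZVP//B3LYP-D3(BJ)/def2-SVP in the gas phase, beside a barrier that comes to 25.8 kcal/mol in electronic energy above the complex of the two partners at B3LYP-D3(BJ)/def2-SVP in the gas phase. The blind forecast of 18.0 kcal/mol for the barrier in electronic energy above the complex of the two partners at B3LYP-D3(BJ)/def2-SVP in the gas phase came out 7.8 kcal/mol too low.

Do the bonds change together or one after the other? The blind forecast that O1-O8 would change before H1-O5 along the path holds: along the path O1-O8 changes before H1-O5. O1-O8 reaches half of its change at 35% of the stretch of the path in which the bonds change, and H1-O5 reaches half of its change at 86% of that stretch. For the remaining pair, N9-O1 reaches half of its change at 51% of that stretch, and O1-H1 reaches half of its change at 91% of that stretch.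

And the shape of the path? The blind forecast that the path would run in two stages does not hold: the path has a single stage.

Then the bond to look at is H1-O5: once 100% of the stretch of the path in which the bonds change lies behind, the electronic energy at B3LYP-D3(BJ)/def2-SVP in the gas phase has come to 9.6 kcal/mol below the complex of the two partners; N9-O1 measures 1.32 Å (bond order 1.17), H1-O5 measures 1.07 Å (0.64), O1-H1 measures 1.49 Å (0.22), O1-O8 measures 2.39 Å (0.01). From the point at 100% of that stretch the energy has 17.5 kcal/mol yet to fall to the minimum at the product end of the path. The calculation arrives at a -27.1 kcal/mol reaction energy in electronic energy between the minima at the two ends of the path at B3LYP-D3(BJ)/def2-SVP in the gas phase.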